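Whoever forecast this step had the structures, the bonds that change, the level, the medium and the question, and saw no number of the calculation. The reaction as drawn is `C=C/[CH:9]=[N+:8](\C)[CH2-:5].C1CC1[C:3]#[CH:1]>>C=C[C@@H:9]1[N:8](C)[CH2:5][CH:1]=[C:3]1C1CC1`. The step drawn here, read from left to right, is a 1,3-dipolar cycloaddition of an azomethine ylide to an alkyne. Partner A is `C=C/[CH:9]=[N+:8](/[CH2-:5])C`, which bears C5, N8 and C9, and partner B is `[CH:1]#[C:3]C1CC1`, which bears C1 and C3. C5 is a methylene carbon, C9 carries the vinyl group and N8 carries the methyl group. C3 carries the cyclopropyl group, and C1 is the terminal alkyne carbon. C9-C3 and C5-C1 form, C9-N8 drops to a single bond, and a five-membered ring closes in which C1 and C3 are joined by a double bond.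

The forecaster reasoned that the ylide would be a high-energy, strongly nucleophilic dipole and that the cyclopropyl group would activate the alkyne only mildly. The forecaster pictured the filled orbital of the ylide reaching the empty orbital of the alkyne. It reasoned that the large gain from quenching the ylide charges into two single bonds would drive the step. The forecaster argued that the electronic barrier should be modest, and that the free-energy barrier would carry the full loss of translational and rotational freedom on the union of two molecules. The forecaster expected C5-C1 to form first and to be the shorter contact at the transition state, because C5 would be the most electron-rich ylide terminus and C1 the open terminal carbon of the alkyne. It expected a longer C9-C3 contact, since the vinyl and cyclopropyl groups would make that approach harder. The forecaster concluded that the transition state would be early because the step should be strongly exergonic and the dipole reactive. Both distances were expected to stand well above their final values.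

For the energies that now enter, unless something else is named, barriers are counted from the separated molecules and given in free energy (low modes after Grimme, 1 M), in the gas phase, at ωB97M-V/def2-TZVP//B3LYP-D3(BJ)/def2-SVP. For the step as a whole the calculation gives a -66.6 kcal/mol reaction energy in free energy (low modes after Grimme, 1 M) between the separate, relaxed molecules of the two sides at ωB97M-V/def2-TZVP//B3LYP-D3(BJ)/def2-SVP in the gas phase. On the climb to the saddle point, one set of structures, the saddle point and the minima on both sides as optimised at B3LYP-D3(BJ)/def2-SVP, gives a barrier in free energy (low modes after Grimme, 1 M) above the separated molecules in the gas phase of 10.3 kcal/mol at B3LYP-D3(BJ)/def2-SVP, 10.7 kcal/mol at M06-2X/6-31G(d), 13.7 kcal/mol at M06-2X/def2-TZVP, 11.2 kcal/mol at PBE0-D3(BJ)/def2-TZVP and 12.9 kcal/mol at ωB97M-V/def2-TZVP. The blind forecast of 22.0 kcal/mol for the barrier in free energy (low modes after Grimme, 1 M) above the separated molecules at ωB97M-V/def2-TZVP//B3LYP-D3(BJ)/def2-SVP in the gas phase was 9.1 kcal/mol too high. Bringing each partner into its saddle-point shape has a price, and the electronic distortion energy of partner B at B3LYP-D3(BJ)/def2-SVP in the gas phase, 6.6 kcal/mol, is larger than that of partner A, 4.8 kcal/mol. The two distorted partners then meet with an electronic interaction energy of -13.5 kcal/mol between the two distorted partners at the transition state at B3LYP-D3(BJ)/def2-SVP in the gas phase.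

The optimised saddle point has a C5-C1 distance of 2.33 Å at the transition state. The forecast of 2.22 Å for C5-C1 was 0.11 Å too short, which counts as a hit. For the other new bond the same structure has a C9-C3 distance of 2.67 Å. The forecast of 2.50 Å for C9-C3 was 0.17 Å too short. The ring closes with a C5-C1 distance of 1.50 Å at the product end of the path and a C9-C3 distance of 1.52 Å.

Two further descriptions of the saddle point need a convention: charges are IAO charges and bond orders are Wiberg bond orders in the IAO basis, at B3LYP-D3(BJ)/def2-SVP. Between the two molecules, partner A has given up 0.12 e of charge at the transition state, and partner B has taken up 0.12 e of charge at the transition state. The bonds already present in the partners show a C9-N8 bond order of 1.28 at the transition state, an N8-C5 bond order of 1.32 and a C3-C1 bond order of 2.58. The new bonds show a C5-C1 bond order of 0.26 and a C9-C3 bond order of 0.15. Measured against the whole path, C5-C1 has made 24% of its change in bond order, and C9-C3 has made 14% of its change in bond order. On average the two forming bonds stand at 19% of their change in bond order. On the position of the saddle point along the path, the blind forecast that the transition state would be early holds: the saddle point is early.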